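`C=[C:2](O/[CH:5]=[CH:9]\[OH:1])[C:7](C)=O`

Student: How high is the barrier of this fragmentation, and how far does the number depend on the level that is named with it?

Tutor: Start with the ring of atoms in which the bonds change. At the saddle point the reacting atoms form a ring of six: O1, H1, C7, C2, C5 and C9. Now look at the reactant, `C=[C:2](O/[CH:5]=[CH:9]\[OH:1])[C:7](C)=O`. O1 carries H1 and sits on C9, which is double-bonded to C5. C5 is linked through an ether oxygen to C2, and C2 holds the acetyl carbon C7. The products are `C[CH:7]=O` and `C=[C:2]1O[CH:5]1[CH:9]=[O:1]`. Reading one side against the other, O1-H1 breaks and C7-H1 forms, so the hydrogen passes from the hydroxyl oxygen to the acetyl carbon. C2-C7 breaks, and the acetyl group leaves with H1 as an aldehyde. C2-C5 forms. C2 and C5 already share the ether oxygen, so a ring of three atoms closes in the second product. C9-O1 rises to a double bond and C5-C9 drops to a single bond, which leaves an aldehyde group on that small ring.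

That is what the drawn structures tell. What they leave open is the energy. How high does the saddle point lie above the reactant? What does each of the three levels make of it, when the saddle point and the minima on both sides are optimised only once?

A convention comes before any number: barriers are counted from the minimum at the reactant end of the path; unless something else is named they are given in electronic energy, in the gas phase, at B3LYP-D3(BJ)/def2-SVP.

With that settled, the barrier in electronic energy above the minimum at the reactant end of the path in the gas phase, always with the saddle point and the minima on both sides as optimised at B3LYP-D3(BJ)/def2-SVP, comes to 86.7 kcal/mol at B3LYP-D3(BJ)/def2-SVP, 88.2 kcal/mol at B3LYP/def2-SVP and 92.0 kcal/mol at M06-2X/def2-TZVP.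

The reaction energy gets its own paragraph. On the geometry's own level the calculation finds a 28.2 kcal/mol reaction energy in electronic energy between the minima at the two ends of the path at B3LYP-D3(BJ)/def2-SVP in the gas phase. The second level comes to a 27.5 kcal/mol reaction energy in electronic energy between the minima at the two ends of the path at B3LYP/def2-SVP//B3LYP-D3(BJ)/def2-SVP in the gas phase. The third level yields a 27.3 kcal/mol reaction energy in electronic energy between the minima at the two ends of the path at M06-2X/def2-TZVP//B3LYP-D3(BJ)/def2-SVP in the gas phase.

Now the shifts of the barrier, in the same order of levels. For the dispersion term, at B3LYP-D3(BJ)/def2-SVP, in electronic energy, the D3(BJ) dispersion term lowers the barrier, counted from the minimum at the reactant end of the path, by 1.5 kcal/mol. For the third level, going from B3LYP-D3(BJ)/def2-SVP to M06-2X/def2-TZVP//B3LYP-D3(BJ)/def2-SVP, in electronic energy in the gas phase, raises the barrier, counted from the minimum at the reactant end of the path, by 5.3 kcal/mol.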